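`C[SiH:8](C)[C:4](c1cc(F)cc(F)c1)=[O:1]`

Bonds to make and break, Si8-O1 and Si8-C4, read off `C[SiH:8](C)[C:4](c1cc(F)cc(F)c1)=[O:1]>>C[SiH:8](C)[O:1][C:4]c1cc(F)cc(F)c1`. As drawn, from left to right, this step is a 1,2-shift of silicon from carbon to oxygen in an acylsilane. Left side: one neutral molecule, with C4 the carbonyl carbon, double-bonded to O1 and single-bonded to Si8. Si8 is the silicon of a dimethylsilyl group, so it bears two methyl groups and one hydrogen, and its fourth bond is Si8-C4. The aryl group on C4 is a phenyl ring with a fluorine at each of the two positions meta to the ring carbon bound to C4. O1 is a terminal oxygen here. Si8 and O1 have no bond between them on this side, but both are attached to C4, so the new bond joins two atoms that share a neighbour. Right side: one neutral molecule again. Note to self: it holds the same atoms as the left side, so nothing is lost or gained and the two structures are isomers. Si8-O1 is the new bond and Si8-C4 is gone. O1 now bridges Si8 and C4, as the oxygen of a silyl ether linkage. C4-O1 drops to a single bond. C4 ends with two bonds and no hydrogen, a carbene carbon as drawn, with no formal charge on it. Everything here is at B3LYP-D3(BJ)/def2-SVP in the gas phase, the geometries and harmonic frequencies too; the two reaction energies told here are taken between the reactant and the product, each at its lowest located minimum, as the product side's energy less the reactant side's; in this class one molecule becomes another; each species counts as an ideal gas at 1 atm, 298.15 K. A correction of -0.8 kcal/mol leads from this step's reaction energy of 30.6 kcal/mol in electronic energy to 29.8 kcal/mol in free energy. The number of molecules stays the same, so translation and nearly all rotation carry over: the entropy term alone comes to -0.2 kcal/mol; the rest of the correction, -0.6 kcal/mol, is zero-point energy and thermal enthalpy. For the 14,077 computed steps of whatever class in which one molecule becomes another, the largest with 26 non-hydrogen atoms, the median of the corrections is 0.0 kcal/mol and four in five fall between -1.7 kcal/mol and +2.8 kcal/mol; a step of an unknown class can go by its electronic reaction energy alone, give or take 2.8 kcal/mol. Counting this class alone, 105 steps give a median correction of -0.8 kcal/mol, four in five between -1.5 kcal/mol and -0.1 kcal/mol; this step lies inside that range. With the class known, take 0.8 kcal/mol off a further step's electronic reaction energy to get the one in free energy, with a margin of 0.7 kcal/mol, that range's farthest reach from its median; a margin here is on the correction alone, not on the reaction energy's own accuracy. Here the rule by the count of molecules leaves 30.6 kcal/mol as it stands, and the calculation gives 29.8 kcal/mol: a gap of 0.8 kcal/mol, inside that rule's margin of 2.8 kcal/mol. With the class's median, 30.6 kcal/mol less 0.8 kcal/mol, the estimate for this step, 29.8 kcal/mol, meets the computed value to the tenth; the nearer estimate is the class's.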